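On the left of `C[CH:7](C)[CH:9](C[C:1](O)=[O:4])[NH2:2]>>[H]/[N:2]=[CH:9]/C[C:1](O)([OH:4])[CH:7](C)C`, C9 carries an amino group and is joined to C7, the branching carbon of an isopropyl group, while a methylene group links C9 to C1, the carbon of a carboxylic acid whose carbonyl oxygen is O4. The bonds that change in this step: a carbon-carbon bond forms, a hydrogen-oxygen bond forms, a carbon-carbon bond breaks, a hydrogen-nitrogen bond breaks, a carbon-nitrogen single bond becomes a double bond and a carbon-oxygen double bond becomes a single bond; the members of its class, steps that start from one molecule, drawn from a public data set and recomputed here, share this pattern. The sorting looks at the changing bonds and at which of them share an atom, at nothing beyond in the molecule; the members hold up to 10 non-hydrogen atoms.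

Which carbon group changes its place? It is the isopropyl group: C7-C9 breaks and C1-C7 forms, which carries this group, by way of its branching carbon C7, from the carbon bearing nitrogen to the acid carbon.

Which hydrogen changes its place? H2 is one of the two hydrogens on N2. N2-H2 breaks and O4-H2 forms, which carries H2 from the amino nitrogen to the carbonyl oxygen.

How are these atoms linked at the saddle point? The reacting atoms form a ring of six atoms there, running C7, C1, O4, H2, N2, C9 and back to C7.

What is new in the product? C9-N2 rises to a double bond, giving an imine with one hydrogen on N2. C1-O4 drops to a single bond, and C1 now bears two hydroxyl groups beside the isopropyl group.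

Electronic energies in the gas phase, barriers from the minimum at the reactant end of the path; both levels on geometries from B3LYP-D3(BJ)/def2-SVP. Between B3LYP-D3(BJ)/def2-SVP and ωB97M-V/def2-TZVP this step's barrier moves by +6.8 kcal/mol: from 76.0 kcal/mol to 82.8 kcal/mol. The 60 steps of its class computed alike show +4.8 kcal/mol in the median for that change, eight of ten between +2.3 kcal/mol and +8.0 kcal/mol: this step lies inside that span. For a next step of this class computed alike, add the class's median to its barrier at B3LYP-D3(BJ)/def2-SVP and allow 3.2 kcal/mol either way for the barrier at ωB97M-V/def2-TZVP: it held in eight of ten or more of these steps. With nothing added this step's barrier at B3LYP-D3(BJ)/def2-SVP lies 6.8 kcal/mol from the one at ωB97M-V/def2-TZVP; the class's median brings it to 80.8 kcal/mol, which is 2.0 kcal/mol off: within the allowance. This step is one of the 60 steps counted.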